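`Fc1cc(F)cc(/[CH:5]=[CH:9]\[O:3][CH2:7][CH:6]=[CH2:1])c1`

Let us draw the ring on the board, the ring in which everything happens. Going round it we have C1, C6, C7, O3, C9 and C5: six reacting atoms, and in the calculation they take the shape of a chair at the transition state. The starting material is `Fc1cc(F)cc(/[CH:5]=[CH:9]\[O:3][CH2:7][CH:6]=[CH2:1])c1`. An allyl group hangs on O3 through the methylene carbon C7, and on the other side of O3 stands the carbon-carbon double bond C5-C9, with the difluorophenyl ring on C5. The product is `Fc1cc(F)cc([C@@H:5]([CH2:1][CH:6]=[CH2:7])[CH:9]=[O:3])c1`, an aldehyde in which C5 now carries the allyl group through C1.

Now we mark the bonds. C5-C1 forms. O3-C7 breaks. The other four stay in place on the board and only change their lines. C9-O3 rises to a double bond, and so we get the aldehyde. C7-C6 rises to a double bond as well. C5-C9 drops to a single bond, and C6-C1 drops to a single bond. That is the whole bookkeeping: six bonds round a ring of six atoms.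

What do we want to know? Where on the way does the transition state lie? How high is it? And do the bond that opens and the bond that closes change side by side, or one after the other?

Two conventions go up in the corner of the board. On the bonds, the bond orders are of Wiberg's kind, in the IAO basis. On the energies, barriers are counted from the minimum at the reactant end of the path; unless something else is named they are given in electronic energy, in the gas phase, at B3LYP-D3(BJ)/def2-SVP.

Now we walk along the path and stop at the top, with our eyes on the two ends of the allyl group, C7 beside its oxygen and C1 across from C5. On the position of that top, the transition state lies at 39% of the stretch of the path in which the bonds change. There the optimised structure tells us how the two contacts stand: at 39% of the stretch of the path in which the bonds change the electronic energy at B3LYP-D3(BJ)/def2-SVP in the gas phase is 25.5 kcal/mol above the minimum at the reactant end of the path, with C5-C1 at 2.47 Å (bond order 0.25), O3-C7 at 2.01 Å (0.37).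

So how high is the climb? The calculation finds a 25.5 kcal/mol barrier in electronic energy above the minimum at the reactant end of the path at B3LYP-D3(BJ)/def2-SVP in the gas phase. Beside it we write the single-point value on the same geometry, which is a 31.5 kcal/mol barrier in electronic energy above the minimum at the reactant end of the path at ωB97M-V/def2-TZVP//B3LYP-D3(BJ)/def2-SVP in the gas phase.

Then the question of sequence, which we can put to the whole path and not only to its top. As for that sequence, along the path O3-C7 changes before C5-C1.

What remains is the far end. We look once again at the same two pairs of atoms, and at where the energy has come to rest against our starting minimum: at 100% of the stretch of the path in which the bonds change the electronic energy at B3LYP-D3(BJ)/def2-SVP in the gas phase is 1.5 kcal/mol below the minimum at the reactant end of the path, with C5-C1 at 1.65 Å (bond order 0.88), O3-C7 at 2.55 Å (0.03).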